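`[CuH:4]<-1(<-[CH2:2]=[CH:3]1Cn1c([nH]nc1-c1cccs1)=S)<-[C:5]1N(c2c(cc(cc2C)C)C)C=CN1c1c(C)cc(C)cc1C`

The organic partner is an allyl chain on a ring nitrogen, and its alkene C2-C3 sits side-on on Cu4; the ring that carries the chain also bears a thione and a second, sulfur-containing ring. With its atom labels, the step reads `[CuH:4]<-1(<-[CH2:2]=[CH:3]1Cn1c([nH]nc1-c1cccs1)=S)<-[C:5]1N(c2c(cc(cc2C)C)C)C=CN1c1c(C)cc(C)cc1C>>[Cu:4](<-[C:5]1N(C=CN1c1c(C)cc(C)cc1C)c1c(cc(cc1C)C)C)[C@@H:3](Cn1c(n[nH]c1=S)-c1sccc1)[CH3:2]`. In kind, the step is an insertion of an alkene into a copper-hydrogen bond that leaves copper on the inner carbon. In the starting complex Cu4 bears a dimesityl imidazolylidene carbene, and the same copper carries H4 as a hydride. Behind the structures and energies stands a neural network potential, OrbMol v2; OrbMol v2 imitates ωB97M-V/def2-TZVPD, and a small network trained at that level on similar steps corrected geometries and energies alike. As drawn, C2-H4 forms while Cu4-H4 and Cu4-C2 break. In the end structure, C3 is a stereocentre and C2 has become a methyl carbon that holds the former H4.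

Which alkene carbon takes the hydrogen? The direction of addition was fixed by the drawing and not chosen by the calculation, and the direction that puts Cu4 on C2 is not part of this account. Does the hydride meet the alkene before any other group of the molecule? Whether the hydride would take another group of the molecule first was not examined. This is a single step of the cycle, from a complex treated as already formed. Which spin state applies along the path? All three points were calculated with paired spins, as a singlet.

Has copper released H4 by the top, and does C2 stay attached to copper there? At the outset Cu4-H4 is 1.57 Å, at the top 1.60 Å, and at the outset Cu4-C2 is 2.02 Å, at the top 2.01 Å, at the finish 2.94 Å. Has the hydrogen reached C2 at the top? At the top C2-H4 is 1.61 Å, at the finish 1.09 Å. What becomes of the link between the alkene carbons? C3-C2 is 1.39 Å at the outset, 1.45 Å at the top and 1.53 Å at the finish. Which atoms hold copper once the hydrogen has moved? The answer lies with C3 and the carbene carbon C5: at the finish Cu4-C3 stands at 1.95 Å, and Cu4-C5 is 1.91 Å at the top and 1.93 Å at the finish.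

What does the passage cost in energy? The scale is gas-phase electronic energy, from the starting form. The path from the side-on complex to the alkyl complex passes over a 12.8 kcal/mol barrier. A single starting conformer stands behind the barrier. The step ends 20.7 kcal/mol below its start, which leaves a return barrier of 33.5 kcal/mol. Does the energy scale include vibrational terms? The electronic energies contain no zero-point energy, and a hydrogen moves in this step.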